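`CC[CH2:5][C:2][N:3](C)C`

Read from the drawing, the reacting centre of this case lies at C2. C2 carries two neighbours and no hydrogen: N3, which bears two methyl groups, and C5. C5 carries an ethyl group and two hydrogens, one of them named H5. No ring is present on either side of the arrow, and no formal charge is drawn. The reaction as drawn is `CC[CH2:5][C:2][N:3](C)C>>CC/[CH:5]=[CH:2]\[N:3](C)C`.

The step drawn here, read from left to right, is a 1,2-shift of hydrogen in a singlet carbene.

The drawing states which atoms are involved. H5 leaves C5 and ends on C2: H5-C5 breaks and H5-C2 forms. C5-C2 rises to a double bond. N3 is bonded to C2 on both sides of the arrow, and the ethyl group stays on C5. The chain of four carbons therefore remains unbroken, and in the product as drawn C5 and C2 each hold one hydrogen. What the drawing leaves open is a matter of heights and positions: how high the passage of H5 from C5 to C2 lies, and where on the path the transition state comes.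

For the energies that enter from here on, barriers are counted from the minimum at the reactant end of the path; unless something else is named they are given in electronic energy, in the gas phase, at B3LYP-D3(BJ)/def2-SVP. For the bonds, the bond orders are of Wiberg's kind, in the IAO basis. The path runs in one stage.

The distances to watch are those from H5 to C2 and to C5: at 4% of the stretch of the path in which the bonds change the electronic energy at B3LYP-D3(BJ)/def2-SVP in the gas phase is 5.6 kcal/mol above the minimum at the reactant end of the path, with H5-C2 at 1.78 Å (bond order 0.06), H5-C5 at 1.13 Å (0.86).

Where does the transition state lie, and how do H5-C2 and H5-C5 stand there? The transition state comes at 53% of the stretch of the path in which the bonds change, and at 53% of the stretch of the path in which the bonds change the electronic energy at B3LYP-D3(BJ)/def2-SVP in the gas phase is 24.9 kcal/mol above the minimum at the reactant end of the path, with H5-C2 at 1.31 Å (bond order 0.46), H5-C5 at 1.35 Å (0.44).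

How far have the bond changes come at that point, taken over the step as a whole? Judged by how far the bond changes have come at the transition state, 50% on average (under 40% early, over 60% late), the transition state is central; the per cent of the stretch says where it lies on the way, which is another measure.

How high is the climb to the transition state? In the calculation, the climb comes out as a barrier of 24.9 kcal/mol in electronic energy above the minimum at the reactant end of the path at B3LYP-D3(BJ)/def2-SVP in the gas phase. Beside it stands a barrier of 26.7 kcal/mol in electronic energy above the minimum at the reactant end of the path at ωB97M-V/def2-TZVP//B3LYP-D3(BJ)/def2-SVP in the gas phase.

At 53% of the stretch of the path in which the bonds change the path is not yet at its end: the energy there lies 61.9 kcal/mol above the minimum at the product end of the path. The calculation gives a reaction energy in electronic energy between the minima at the two ends of the path at B3LYP-D3(BJ)/def2-SVP in the gas phase that comes to -37.0 kcal/mol.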